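Bonds to make and break here, straight off the drawing: `O=[N+]([O-])/[CH:9]=[CH:6]/[CH:1]=[CH2:7].C=CC(=O)[CH:8]=[CH2:4]>>C=CC(=O)[C@@H:8]1[CH2:7][CH:1]=[CH:6][C@@H:9]([N+](=O)[O-])[CH2:4]1`.

C7-C8 forms and C9-C4 forms, and these are the only new sigma connections between the two molecules. No bond breaks outright. One molecule is a butadiene with a nitro group on one end, a four-carbon chain running C9, C6, C1, C7, with double bonds between C9 and C6 and between C1 and C7. C9 carries the nitro group and one hydrogen, and C7 is a methylene end. The other molecule is divinyl ketone, a carbonyl carbon with two vinyl arms. The labelled arm is C8 and C4: C8 sits directly on the carbonyl carbon and C4 is a methylene end. In the same step C7-C1 drops to a single bond, C6-C9 drops to a single bond and C8-C4 drops to a single bond, while C1-C6 rises to a double bond. The path taken here is exo and s-cis, with the oxygen of the carbonyl group on C8 on the same side of its bond to C8 as the double bond to C4. The product carries one new six-membered carbon ring. On it C9 bears the nitro group and C8 bears the carbonyl group.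

Of this reaction's class 50 reactions are computed by us and summarised on a card (the numbers of one class's reactions, counted together); each is, as drawn, a Diels-Alder reaction; these reactions all pair itaconic anhydride or a monosubstituted alkene with a 1-substituted or 2-substituted open-chain diene, or a 1,1-disubstituted alkene with a 2-substituted one; for each the path counted is the one that puts the dienophile's carbonyl group on its double bond exo (away from the diene's inner carbons) and places the carbon that bears it 1,3 to the diene's substituted carbon on the new ring. A barrier counts from the separated molecules; all energies are electronic, at ωB97M-V/def2-TZVP//B3LYP-D3(BJ)/def2-SVP in the gas phase. With 16.7 kcal/mol as their median, eight of ten of the card's barriers fall between 15.3 kcal/mol and 22.0 kcal/mol. For a member left out, the estimate by the others' median lies 2.0 kcal/mol from its calculated barrier on the mean; it comes within two kcal/mol for 72% of the members. The card's estimate for this reaction, made without it, comes to 16.7 kcal/mol. The calculation on this reaction itself puts the barrier at 15.3 kcal/mol. The range of eight in ten of the card's barriers has this one at its lower edge, within 0.1 kcal/mol of that end. The estimate stands 1.4 kcal/mol too high, which is smaller than the 2.0 kcal/mol that the card errs by on the mean. Of the two forming bonds the card counts, in each reaction, the shorter and the longer; at the saddle point, eight of ten of the card's reactions show the shorter forming bond (C9-C4 here) at 2.05 Å to 2.13 Å; estimate 2.10 Å, calculation 2.12 Å; eight of ten of the card's reactions show the longer forming bond (C7-C8 here) at 2.39 Å to 2.50 Å; estimate 2.46 Å, calculation 2.42 Å.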